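`[N-:2]=[N+:5]=[O:7].CCOC(=O)/[CH:3]=[CH:4]/C`

Which bonds have to be made, and which lost, among N2, N5, O7, C3 and C4? Take the reaction as drawn: `[N-:2]=[N+:5]=[O:7].CCOC(=O)/[CH:3]=[CH:4]/C>>CCOC(=O)[C@H:3]1[O:7][N:5]=[N:2][C@@H:4]1C`. The step drawn here, read from left to right, is a 1,3-dipolar cycloaddition of nitrous oxide to an alkene.

What are the two molecules? On the left stands nitrous oxide, a chain of three atoms with N5 in the middle, N2 at one end and O7 at the other. As drawn, N2 carries the negative formal charge and N5 the positive one. Its partner has the double bond C3-C4. C3 bears the ethyl ester group and one hydrogen, C4 bears a methyl group and one hydrogen, and the ester and methyl groups stand trans across that double bond.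

So what must change? Two bonds form: O7-C3 and N2-C4. And the bonds already there? O7-N5 drops to a single bond, and C3-C4 drops to a single bond. What do you find in the product? It is a five-membered ring with no formal charges, and C3 and C4 are now stereocentres, C3 bearing O7 beside its ester group and C4 bearing N2 beside its methyl group.

The two barriers told here count from the separated molecules; in this class two molecules meet at the saddle point; all at B3LYP-D3(BJ)/def2-SVP in the gas phase, the geometries and harmonic frequencies too. The energy that vibrations keep at absolute zero, the zero-point energy, differs between starting point and saddle point: that difference is added to the electronic barrier. This step's barrier is 24.8 kcal/mol in electronic energy and 25.8 kcal/mol with zero-point energy: a correction of +1.0 kcal/mol. Among 80 steps of this class the correction runs from +0.5 kcal/mol to +1.1 kcal/mol in four cases of five, with +0.8 kcal/mol as its median; the step told here lies inside that range. With 0.8 kcal/mol added, the electronic barrier met the barrier with zero-point energy within 0.3 kcal/mol in at least four of five counted steps; the same serves for a further step of the class. This step's own sum, 25.6 kcal/mol, misses the computed 25.8 kcal/mol by 0.2 kcal/mol: inside the margin.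

How often such an estimate holds was counted on some computed cases of the class; for further cases it may hold less often.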